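Let us start with what the forecaster had on the board: the structures, the bonds that change, the level and the medium, and no number of the calculation at all. We write the reaction out the same way: `C/[CH:10]=[N:7]/O.[OH:1][CH:8]([NH2:3])[CH3:9]>>[O:1]=[CH:8][NH2:3].C[CH:10]([NH:7]O)[CH3:9]`. Partner A is `[CH3:9][CH:8]([NH2:3])[OH:1]`, which bears O1, H1, N3, C8 and C9, and partner B is `C/[CH:10]=[N:7]/O`, which bears N7 and C10.

Let us read the labels. C8 carries O1, N3 and the methyl carbon C9, and H1 is bonded to O1. In partner B, C10 is doubly bonded to N7, and N7 carries a hydroxyl group. On the right of the arrow C9 is bonded to C10 and the former H1 is bonded to N7. So C9-C10 forms and H1-N7 forms, while C8-C9 breaks and O1-H1 breaks. C8-O1 rises to a double bond, and C10-N7 drops to a single bond. Six of the named atoms, O1, H1, N7, C10, C9 and C8, run around a ring, and N3 stands outside it.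

The forecaster reasoned that the moving group is a saturated carbon and that this is the decisive feature. It reasoned that a hydrogen can bridge two centres cheaply. It argued that a saturated carbon must pass through a five-coordinate arrangement with partial bonds to both C8 and C10. The forecaster concluded that the carbon transfer would fix the height of the barrier, and it guessed a figure for that height. The two partial carbon bonds should be long and close to symmetric. H1 should be roughly shared between O1 and N7, with O1-H1 stretched. The forecaster reasoned that this symmetric carbon bridge would dominate the barrier, and it concluded that the transition state would be central.

Now we go to the calculation, and the energies need a convention: what follows is electronic energy at ωB97M-V/def2-TZVP on geometries from B3LYP-D3(BJ)/def2-SVP in the gas phase wherever nothing else is named, with each barrier counted from the separated molecules. For the step as a whole we have a reaction energy in electronic energy between the separate, relaxed molecules of the two sides at ωB97M-V/def2-TZVP//B3LYP-D3(BJ)/def2-SVP in the gas phase that comes to -11.8 kcal/mol. Next we ask how the climb divides between the partners. Partner by partner, the 142.6 kcal/mol of electronic energy to distort partner A, the 18.1 kcal/mol of electronic energy to distort partner B and the electronic interaction energy of -106.0 kcal/mol between them add up to the barrier of 54.7 kcal/mol in electronic energy above the separated molecules at B3LYP-D3(BJ)/def2-SVP in the gas phase. We write the climb down once more with the convention of this board. The calculation lands on a barrier of 66.3 kcal/mol in electronic energy above the separated molecules at ωB97M-V/def2-TZVP//B3LYP-D3(BJ)/def2-SVP in the gas phase. The blind forecast of 58.0 kcal/mol for the barrier in electronic energy above the separated molecules at ωB97M-V/def2-TZVP//B3LYP-D3(BJ)/def2-SVP in the gas phase was 8.3 kcal/mol too low.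

Now the geometry at the top of the climb, which we sketch atom by atom. The structure there carries a single imaginary frequency of 530i cm-1. We start with the incoming carbon. The calculation places C9-C10 at 2.44 Å at the transition state. The forecast of 2.15 Å for C9-C10 was 0.29 Å too short. The other bond at C9 goes from C8-C9 at 1.53 Å at the reactant end of the path to C8-C9 at 2.17 Å at the transition state. We move around the ring to H1. Around that atom we go from O1-H1 at 0.99 Å at the reactant end of the path to O1-H1 at 1.73 Å at the transition state. The forecast of 1.25 Å for O1-H1 was 0.48 Å too short. Its new neighbour gives H1-N7 at 1.05 Å, beside H1-N7 at 1.03 Å at the product end of the path. Inside the imaginary mode, C8-C9 makes up 38% of the stretching of the four forming and breaking bonds in the imaginary mode, and H1-N7 makes up 2% of the stretching of the four forming and breaking bonds in the imaginary mode.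

A convention for the bonds: by bond order is meant the Wiberg bond order in the IAO basis, by charge the IAO charge, at B3LYP-D3(BJ)/def2-SVP. We look first at what moves between the molecules. Between the partners, partner B has given up 0.19 e of charge at the transition state, and partner A has taken up 0.19 e of charge at the transition state. The orbitals on the board stand alongside: the gap from the HOMO of partner B to the LUMO of partner A at B3LYP-D3(BJ)/def2-SVP, 8.2 eV, is larger than the gap from the HOMO of partner A to the LUMO of partner B at B3LYP-D3(BJ)/def2-SVP, 6.8 eV. Then the bonds that shift in order. At C8 we find C8-O1 with a bond order of 1.55 at the transition state and C8-N3 with a bond order of 0.97. In partner B we find C10-N7 with a bond order of 1.51.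

How far has each of the four forming and breaking bonds come? On the carbon side, C9-C10 stands at 27% of its change in bond order, and C8-C9 stands at 57% of its change in bond order. On the hydrogen side, H1-N7 stands at 81% of its change in bond order, and O1-H1 stands at 86% of its change in bond order. The four forming and breaking bonds have made 63% of their change in bond order on average. Where, then, does the top of the climb lie between the two ends? The blind forecast that the transition state would be central does not hold: the saddle point is late.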